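`COc1cc[c:4](-[c:1]2[n:6][o:5][c:9](=O)[o:7]2)o1>>COc1cc[c:4]([N:6]=[C:1]=[O:7])o1.O=[C:9]=[O:5]`

`O=[c:9]1[o:5][n:6][c:1](-[c:4]2ccc(C(F)(F)F)o2)[o:7]1>>O=[C:9]=[O:5].FC(F)(F)c1cc[c:4]([N:6]=[C:1]=[O:7])o1`

Read from left to right, both reactions drawn here are of one class: each is a loss of carbon dioxide from a dioxazolone to an isocyanate (the Lossen type).

The single change between the two structures: the methoxy member has a methoxy group where the trifluoromethyl member has a trifluoromethyl group. Everything else in the drawing is shared. Each reactant is a furan ring, five ring atoms with one oxygen, and on a carbon next to that oxygen hangs a dioxazolone, a second ring of five atoms. Going round the dioxazolone: C1, N6, O5, C9, O7, back to C1. C9 also carries a carbonyl oxygen outside the ring. C1 is the dioxazolone's link to the furan, through its bond to the furan carbon C4.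

Bonds, the same for both members: C4-N6 forms; C4-C1, N6-O5 and C9-O7 break. The furan carbon C4 starts on C1 and ends on N6. C1-O7 rises to a double bond, and so does O5-C9.

The changed group stands on the other furan carbon next to the ring oxygen, across that oxygen from C4. That carbon has no bond to C4. The group sits further off: not on a reacting atom, not next to one.

Products, in each member: an isocyanate on the furan, with C4 bonded to N6, N6 to C1 and C1 to O7, and the changed group still in its place; and carbon dioxide, made of C9, O5 and the carbonyl oxygen.

No lower barrier is named where the two lie within 1.0 kcal/mol; the barriers are given at B3LYP-D3(BJ)/def2-SVP, in the gas phase, all of them; both members' barriers are counted from the reactant at its lowest located minimum; both kinds of energy rest on the geometries computed at B3LYP-D3(BJ)/def2-SVP, and the harmonic frequencies are computed there too; the free energies are for 298.15 K, each molecule taken as an ideal gas at 1 atm.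

The methoxy member's barrier stands at 38.1 kcal/mol and the trifluoromethyl member's at 40.8 kcal/mol in electronic energy; between the two lies a gap of 2.7 kcal/mol, the methoxy member being the lower.

In free energy one finds a barrier of 34.5 kcal/mol for the methoxy member and of 36.7 kcal/mol for the trifluoromethyl member; the gap is 2.2 kcal/mol, and the lower barrier is the methoxy member's.

From electronic energy to free energy the methoxy member's barrier moves by -3.6 kcal/mol and the trifluoromethyl member's by -4.1 kcal/mol; taken as the trifluoromethyl member's barrier less the methoxy member's, the gap is +2.7 kcal/mol in electronic energy and +2.2 kcal/mol in free energy, a move of 0.5 kcal/mol.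

Across 269 counted pairs of 190 reactions in this class, barriers move by 4.3 kcal/mol in the median, gaps by 0.2 kcal/mol, each taken without its sign; in eight of ten pairs the gap moves by 0.5 kcal/mol at most; the order that is called in electronic energy, in 63 pairs, stands in free energy in 36, is turned round in none and is too close to call in 27; this pair is among those counted.

With a further pair of the class in view, the gap in electronic energy stands for the gap in free energy, give or take 0.5 kcal/mol in eight cases of ten; the barriers themselves move at least twice as far: 4.3 kcal/mol in the median against 0.2 kcal/mol; these numbers are on the change of the kind of energy alone, not on how true the harmonic treatment is.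

This pair's own move of the gap, 0.5 kcal/mol, lies within the 0.5 kcal/mol that covers eight cases of ten; the methoxy member has the lower barrier in electronic energy and in free energy alike: the order holds.

How often such an estimate holds was counted on some computed cases of the class; for further cases it may hold less often.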